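We put the two partners and the product on the board: `C[C:5](NN)=[CH2:9].C[N:2](C)[CH3:1]>>C[C:5](NN)([CH2:9][CH3:1])[N:2](C)C`. C5 carries a methyl group and a hydrazino group, and it is double-bonded to the methylene end C9. N2 carries three methyl groups, with C1 among them. In the product C5 bears N2 and C9 carries C1, so an ethyl group stands on C5. Two bonds form, C1-C9 and N2-C5. C1-N2 breaks, and C5-C9 drops to a single bond. At the transition state the reacting atoms C1, N2, C5 and C9 form a ring of four atoms.

A forecaster saw only these structures, and we start from its reasoning. The forecaster pictured the hydrazino lone pair pushing electron density onto C9. It reasoned that C9 would attack C1 in a displacement with N2 as the leaving group. The forecaster judged a neutral amine a very poor leaving group from carbon, and it expected this part of the path to be expensive. The forecaster expected C1-C9 to begin forming first and C1-N2 to break only once C1 was captured. It expected N2-C5 to close last, so the path should run in two stages. It argued that the methyl transfer and the loss of the double bond would have to be well advanced at the saddle point, so the transition state should lie late.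

Now we walk along the path. Unless something else is named, an energy here is an electronic energy at B3LYP-D3(BJ)/def2-SVP in the gas phase, and a barrier is counted from the complex of the two partners. The bond orders are of Wiberg's kind, in the IAO basis. We keep our eye on N2 and C5, with C1 and C9 beside them: at 2% of the stretch of the path in which the bonds change the electronic energy at B3LYP-D3(BJ)/def2-SVP in the gas phase is 40.8 kcal/mol above the complex of the two partners, with C1-C9 at 2.76 Å (bond order 0.01), N2-C5 at 2.14 Å (0.13), C1-N2 at 1.46 Å (1.00).

Where does the transition state lie? The transition state lies at 57% of the stretch of the path in which the bonds change. The blind forecast that the transition state would be late does not hold: the three forming and breaking bonds have made 58% of their change in bond order at the transition state, on average: by that measure (under 40% early, over 60% late) it is central; where it lies on the way, in per cent of the stretch, is another measure.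

How high does it stand? The saddle point carries a barrier in electronic energy above the complex of the two partners at ωB97M-V/def2-TZVP//B3LYP-D3(BJ)/def2-SVP in the gas phase that comes to 97.6 kcal/mol. Beside it stands a barrier in electronic energy above the complex of the two partners at B3LYP-D3(BJ)/def2-SVP in the gas phase that comes to 98.2 kcal/mol. The blind forecast of 48.0 kcal/mol for the barrier in electronic energy above the complex of the two partners at B3LYP-D3(BJ)/def2-SVP in the gas phase lies 50.2 kcal/mol under the calculated value.

Do the bonds change together or one after the other? Along the path N2-C5 changes before C1-C9. Now we set N2-C5 beside C1-N2: along the path N2-C5 changes before C1-N2. N2-C5 reaches half of its change at 31% of the stretch of the path in which the bonds change. The blind forecast that C1-C9 would begin forming first and N2-C5 would close last does not hold: N2-C5 leads. The blind forecast that the path would run in two stages does not hold: the path runs in one stage. As for the sequence of C1-C9 and C1-N2, the forecast that C1-C9 would change before C1-N2 along the path stays open: the calculation does not settle it.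

We look at C1-N2 again, with C1-C9 and N2-C5 beside it: at 98% of the stretch of the path in which the bonds change the electronic energy at B3LYP-D3(BJ)/def2-SVP in the gas phase is 61.5 kcal/mol above the complex of the two partners, with C1-C9 at 2.08 Å (bond order 0.93), N2-C5 at 1.49 Å (0.92), C1-N2 at 2.35 Å (0.04). The point at 98% of that stretch is not the path's end: its energy stands 68.9 kcal/mol above the minimum at the product end of the path. The calculation gives a -7.4 kcal/mol reaction energy in electronic energy between the minima at the two ends of the path at B3LYP-D3(BJ)/def2-SVP in the gas phase.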